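What is the barrier of the step `C/[N+:4]([O-:5])=[CH:3]/c1cccc(Cl)c1.N#CC[C:2]#[CH:8]>>C[N:4]1[O:5][CH:8]=[C:2](CC#N)[C@H:3]1c1cccc(Cl)c1`, and how does its value depend on the kind of energy and on the starting point of the count?

C3 bears the meta-chlorophenyl group and one hydrogen, and it is double-bonded to the positively charged N4. N4 also carries the methyl group and the negatively charged O5. On the other partner, C2 is the internal carbon of the triple bond and bears the cyanomethyl group, while C8 is the terminal carbon and bears one hydrogen. Two bonds form: C3-C2 and O5-C8. C3-N4 drops to a single bond, and C2-C8 is triple on the left and double on the right. The drawn product holds a ring of five atoms.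

The step drawn here, read from left to right, is a 1,3-dipolar cycloaddition of a nitrone to an alkyne.

From the structures one would expect the cyano group to activate the triple bond only weakly through induction. The forecaster reasoned that the aryl ring would lose part of its conjugation on the way to the transition state, and it expected this to raise the barrier. The forecaster judged this pair less facile than one with a highly activated alkyne. The forecaster reasoned that two pi bonds were traded for two sigma bonds, and it expected a strongly negative reaction energy.

For the numbers that follow, unless something else is named, barriers are counted from the separated molecules and given in electronic energy, in the gas phase, at ωB97M-V/def2-TZVP//B3LYP-D3(BJ)/def2-SVP. The calculation gives a barrier that comes to 12.2 kcal/mol above the separated molecules, in electronic energy at ωB97M-V/def2-TZVP//B3LYP-D3(BJ)/def2-SVP in the gas phase. The blind forecast of 13.0 kcal/mol for the barrier in electronic energy above the separated molecules at ωB97M-V/def2-TZVP//B3LYP-D3(BJ)/def2-SVP in the gas phase lies 0.8 kcal/mol over the calculated value and counts as a hit.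

The kinds of energy can now be taken in turn. Next in line comes a barrier that comes to 13.3 kcal/mol above the separated molecules, in electronic energy with zero-point energy at ωB97M-V/def2-TZVP//B3LYP-D3(BJ)/def2-SVP in the gas phase. The thermal treatment then brings a barrier that comes to 12.8 kcal/mol above the separated molecules, in enthalpy at ωB97M-V/def2-TZVP//B3LYP-D3(BJ)/def2-SVP in the gas phase. Beyond that stands a barrier that comes to 26.2 kcal/mol above the separated molecules, in free energy (harmonic, 1 atm) at ωB97M-V/def2-TZVP//B3LYP-D3(BJ)/def2-SVP in the gas phase. Treating the low modes separately yields a barrier that comes to 27.1 kcal/mol above the separated molecules, in free energy (low modes after Grimme, 1 atm) at ωB97M-V/def2-TZVP//B3LYP-D3(BJ)/def2-SVP in the gas phase.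

The standard state of a free energy is the fixed concentration, or for a gas the fixed pressure, at which each species is taken to stand. Changing it gives a barrier that comes to 24.3 kcal/mol above the separated molecules, in free energy (harmonic, 1 M) at ωB97M-V/def2-TZVP//B3LYP-D3(BJ)/def2-SVP in the gas phase. The same change on the low-mode value gives a barrier that comes to 25.2 kcal/mol above the separated molecules, in free energy (low modes after Grimme, 1 M) at ωB97M-V/def2-TZVP//B3LYP-D3(BJ)/def2-SVP in the gas phase.

The count can also begin elsewhere. From there the climb comes out as a barrier that comes to 21.3 kcal/mol above the complex of the two partners, in electronic energy at ωB97M-V/def2-TZVP//B3LYP-D3(BJ)/def2-SVP in the gas phase. The low-mode treatment from the same complex shows a barrier that comes to 23.0 kcal/mol above the complex of the two partners, in free energy (low modes after Grimme, 1 atm) at ωB97M-V/def2-TZVP//B3LYP-D3(BJ)/def2-SVP in the gas phase.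

The gap between the two zeros can also be stated on its own. Counted from the complex of the two partners the barrier in electronic energy at B3LYP-D3(BJ)/def2-SVP in the gas phase is 11.0 kcal/mol higher than counted from the separated molecules. The depth of the complex is no sharp number here: in a double-zeta basis close partners borrow each other's basis functions, and that lowers both the complex and the transition state by a few kcal/mol against the separated molecules.

Where does the step lead? The path ends with a reaction energy of -37.3 kcal/mol between the minima at the two ends of the path, in electronic energy at B3LYP-D3(BJ)/def2-SVP in the gas phase. Next stands a reaction energy of -40.9 kcal/mol between the minima at the two ends of the path, in electronic energy at ωB97M-V/def2-TZVP//B3LYP-D3(BJ)/def2-SVP in the gas phase. Last comes a reaction energy of -50.5 kcal/mol between the separate, relaxed molecules of the two sides, in electronic energy at ωB97M-V/def2-TZVP//B3LYP-D3(BJ)/def2-SVP in the gas phase. The blind forecast of -45.0 kcal/mol for the reaction energy in electronic energy between the separate, relaxed molecules of the two sides at ωB97M-V/def2-TZVP//B3LYP-D3(BJ)/def2-SVP in the gas phase lies 5.5 kcal/mol over the calculated value.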